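The bonds to be made and broken in `CC(C)Cc1cc[n:8]cc1.[CH2:7]1[O:6][O:2]1>>CC(C)Cc1cc[n+:8]([O-:6])cc1.[CH2:7]=[O:2]` are three: N8-O6 forms, O6-O2 breaks and O6-C7 breaks. As drawn, from left to right, this step is an oxidation of a pyridine at nitrogen to its N-oxide by a dioxirane.

The three-membered ring of `[CH2:7]1[O:6][O:2]1` opens at both of its bonds to O6, and O6 ends up on the ring nitrogen N8 of `CC(C)Cc1cc[n:8]cc1`. In `CC(C)Cc1cc[n+:8]([O-:6])cc1`, N8 carries a formal positive charge and O6 a formal negative one. O2 stays on C7, and O2-C7 rises to a double bond in `C=O`.

The saddle point and the minima on both sides were optimised at B3LYP-D3(BJ)/def2-SVP in gas phase. Every other level in this text is a single point on those geometries. Two questions are open. How high is the barrier at the geometry's own level, and how far does that number differ from level to level?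

Unless something else is named, an energy here is an electronic energy at B3LYP-D3(BJ)/def2-SVP in the gas phase and a barrier is counted from the separated molecules. For this step, the calculation finds a barrier that comes to 9.1 kcal/mol above the separated molecules, in electronic energy at B3LYP-D3(BJ)/def2-SVP in the gas phase. Between the two sides of the equation stands a -34.1 kcal/mol reaction energy between the separate, relaxed molecules of the two sides, in electronic energy at B3LYP-D3(BJ)/def2-SVP in the gas phase.

What does a second basis set give, with the functional of the geometry's own level kept? The step then has a barrier that comes to 9.3 kcal/mol above the separated molecules, in electronic energy at B3LYP-D3(BJ)/def2-TZVP//B3LYP-D3(BJ)/def2-SVP in the gas phase. Its two sides are separated by a -32.6 kcal/mol reaction energy between the separate, relaxed molecules of the two sides, in electronic energy at B3LYP-D3(BJ)/def2-TZVP//B3LYP-D3(BJ)/def2-SVP in the gas phase. With B3LYP-D3(BJ)/def2-SVP as the reference, B3LYP-D3(BJ)/def2-TZVP//B3LYP-D3(BJ)/def2-SVP moves the barrier, counted from the separated molecules, by no more than 0.2 kcal/mol, in electronic energy in the gas phase: the two values count as about the same.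

What does another functional give, taken with each of these two basis sets in turn? With the first basis set, the step has a barrier that comes to 17.9 kcal/mol above the separated molecules, in electronic energy at ωB97X-D/def2-SVP//B3LYP-D3(BJ)/def2-SVP in the gas phase. Beside that barrier stands a -31.5 kcal/mol reaction energy between the separate, relaxed molecules of the two sides, in electronic energy at ωB97X-D/def2-SVP//B3LYP-D3(BJ)/def2-SVP in the gas phase. With B3LYP-D3(BJ)/def2-SVP as the reference, ωB97X-D/def2-SVP//B3LYP-D3(BJ)/def2-SVP gives a barrier, counted from the separated molecules, that is 8.8 kcal/mol higher, in electronic energy in the gas phase.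

With the second basis set, the calculation yields a barrier that comes to 18.4 kcal/mol above the separated molecules, in electronic energy at ωB97X-D/def2-TZVP//B3LYP-D3(BJ)/def2-SVP in the gas phase. The two sides now stand apart by a -29.6 kcal/mol reaction energy between the separate, relaxed molecules of the two sides, in electronic energy at ωB97X-D/def2-TZVP//B3LYP-D3(BJ)/def2-SVP in the gas phase. With B3LYP-D3(BJ)/def2-SVP as the reference, ωB97X-D/def2-TZVP//B3LYP-D3(BJ)/def2-SVP gives a barrier, counted from the separated molecules, that is 9.3 kcal/mol higher, in electronic energy in the gas phase.

Two more levels remain, and each is taken on its own. The first of them assigns the step a barrier that comes to 23.1 kcal/mol above the separated molecules, in electronic energy at M06-2X/def2-TZVP//B3LYP-D3(BJ)/def2-SVP in the gas phase. For the two sides it has a -26.6 kcal/mol reaction energy between the separate, relaxed molecules of the two sides, in electronic energy at M06-2X/def2-TZVP//B3LYP-D3(BJ)/def2-SVP in the gas phase. With B3LYP-D3(BJ)/def2-SVP as the reference, M06-2X/def2-TZVP//B3LYP-D3(BJ)/def2-SVP gives a barrier, counted from the separated molecules, that is 14.0 kcal/mol higher, in electronic energy in the gas phase.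

The last level assigns the step a barrier that comes to 19.6 kcal/mol above the separated molecules, in electronic energy at ωB97M-V/def2-TZVP//B3LYP-D3(BJ)/def2-SVP in the gas phase. Its figure for the two sides is a -26.9 kcal/mol reaction energy between the separate, relaxed molecules of the two sides, in electronic energy at ωB97M-V/def2-TZVP//B3LYP-D3(BJ)/def2-SVP in the gas phase. With B3LYP-D3(BJ)/def2-SVP as the reference, ωB97M-V/def2-TZVP//B3LYP-D3(BJ)/def2-SVP gives a barrier, counted from the separated molecules, that is 10.5 kcal/mol higher, in electronic energy in the gas phase.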